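`COC(=O)C[C@@:2]1([Cl:1])[N:7]=[N:6]1`

The ring carbon C2 carries two substituents, the chlorine atom Cl1 and a methylene group that joins it to the carbonyl carbon of a methyl ester: `COC(=O)C[C@@:2]1([Cl:1])[N:7]=[N:6]1>>COC(=O)C[C:2][Cl:1].[N:7]#[N:6]`. As drawn, from left to right, this step is a loss of dinitrogen from a diazirine to a carbene. The reactant is `COC(=O)C[C:2]1([Cl:1])[N:7]=[N:6]1`, a neutral molecule with a three-membered ring of one carbon and two nitrogen atoms. Within that ring, N6 and N7 are joined by a double bond, and each of them has a single bond to C2. Neither nitrogen carries a substituent outside the ring. On the product side stand two separate molecules. One is the carbene `COC(=O)C[C:2][Cl:1]`, in which C2 has two bonds, one to Cl1 and one to the methylene carbon. The other is dinitrogen, `[N:7]#[N:6]`, made up of N6 and N7. C2-N7 and C2-N6 break. The step joins no atoms that were unbonded on the reactant side. N7-N6 rises to a triple bond. By reaction energy is meant the difference between the separate, relaxed molecules of the two sides; the energies are electronic, in the gas phase; one set of geometries, optimised at B3LYP-D3(BJ)/def2-SVP, serves both levels. At B3LYP-D3(BJ)/def2-SVP this step's reaction energy is 15.0 kcal/mol; at ωB97M-V/def2-TZVP it is 8.6 kcal/mol, a shift of -6.4 kcal/mol. Over 107 counted steps of this class, the median shift is -6.2 kcal/mol, with eight of ten between -6.8 kcal/mol and -5.3 kcal/mol; this step, one of those counted, lies inside that span. For a further step of this class, the class's rule gives that step's reaction energy at ωB97M-V/def2-TZVP as the one at B3LYP-D3(BJ)/def2-SVP less 6.2 kcal/mol, allowing 0.9 kcal/mol (how far that span reaches from its median); the margin tells how well the one level can stand in for the other in this class, not how accurate either is. For this step the rule yields 15.0 kcal/mol less 6.2 kcal/mol, that is 8.8 kcal/mol; the calculation at ωB97M-V/def2-TZVP has 8.6 kcal/mol, a gap of 0.2 kcal/mol, inside the margin.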